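How high is the barrier of this step, and what happens to that number from one level of theory to another?

Start with what is drawn in `Clc1ccc([C:7]#[N+:3][S-:9])cc1.C[C:2]#[C:6]C=O>>C[c:2]1[c:7](-c2ccc(Cl)cc2)[n:3][s:9][c:6]1C=O`. On the left, C7 carries a para-chlorophenyl group and is triple-bonded to N3, and N3 holds S9. N3 bears the formal positive charge and S9 the formal negative one. In the other molecule, C2 and C6 are joined by a triple bond, with a methyl group on C2 and an aldehyde group on C6.

Two bonds form: C7-C2 and S9-C6. C2, C7, N3, S9 and C6 make up the ring of five atoms in the drawn product, and the methyl, para-chlorophenyl and aldehyde groups stay on their carbons. The triple bonds C7-N3 and C2-C6 of the left side are bonds of that ring on the right.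

As drawn, from left to right, this step is a 1,3-dipolar cycloaddition of a nitrile sulfide to an alkyne.

So there are two open questions. How high is the barrier at the level where the saddle point was found? And what does each other level give for that same saddle point?

The saddle point and the minima on both sides were optimised at B3LYP-D3(BJ)/def2-SVP, and each other level here is a single point on those geometries. Energies are given in electronic energy at B3LYP-D3(BJ)/def2-SVP in the gas phase, unless something else is named, and a barrier is counted from the separated molecules. For the geometry's own level, the calculation gives a barrier of 6.7 kcal/mol in electronic energy above the separated molecules at B3LYP-D3(BJ)/def2-SVP in the gas phase. The step as a whole comes with a reaction energy of -78.9 kcal/mol in electronic energy between the separate, relaxed molecules of the two sides at B3LYP-D3(BJ)/def2-SVP in the gas phase.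

Now take the names one at a time. The same saddle point stands at a barrier of 16.0 kcal/mol in electronic energy above the separated molecules at B3LYP/def2-SVP//B3LYP-D3(BJ)/def2-SVP in the gas phase. The two sides of the step are separated by a reaction energy of -69.1 kcal/mol in electronic energy between the separate, relaxed molecules of the two sides at B3LYP/def2-SVP//B3LYP-D3(BJ)/def2-SVP in the gas phase. Set against B3LYP-D3(BJ)/def2-SVP, B3LYP/def2-SVP//B3LYP-D3(BJ)/def2-SVP raises the barrier, counted from the separated molecules, by 9.3 kcal/mol, both in electronic energy in the gas phase.

What about a different name and a different basis set together? On these geometries the computed values are a barrier of 11.3 kcal/mol in electronic energy above the separated molecules at M06-2X/6-31G(d)//B3LYP-D3(BJ)/def2-SVP in the gas phase and a reaction energy of -81.6 kcal/mol in electronic energy between the separate, relaxed molecules of the two sides at M06-2X/6-31G(d)//B3LYP-D3(BJ)/def2-SVP in the gas phase. Set against B3LYP-D3(BJ)/def2-SVP, M06-2X/6-31G(d)//B3LYP-D3(BJ)/def2-SVP raises the barrier, counted from the separated molecules, by 4.7 kcal/mol, both in electronic energy in the gas phase.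

One name remains. The saddle point has a barrier of 7.8 kcal/mol in electronic energy above the separated molecules at PBE0-D3(BJ)/def2-TZVP//B3LYP-D3(BJ)/def2-SVP in the gas phase. The step comes with a reaction energy of -87.7 kcal/mol in electronic energy between the separate, relaxed molecules of the two sides at PBE0-D3(BJ)/def2-TZVP//B3LYP-D3(BJ)/def2-SVP in the gas phase. Set against B3LYP-D3(BJ)/def2-SVP, PBE0-D3(BJ)/def2-TZVP//B3LYP-D3(BJ)/def2-SVP raises the barrier, counted from the separated molecules, by 1.1 kcal/mol, both in electronic energy in the gas phase.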